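Read the groups on the reacting atoms straight off the drawing: `CC(=O)[N-:8]/[N+:2](C)=[N:9]/C.CO[CH:5]=[CH2:6]>>CO[C@@H:5]1[N:8](C(C)=O)[N:2](C)[N:9](C)[CH2:6]1`. The step drawn here, read from left to right, is a 1,3-dipolar cycloaddition of an azimine to an alkene. On the left, `C/[N:9]=[N+:2](\C)[N-:8]C(C)=O` is a chain of three nitrogens: N8, N2 and N9. N8 carries the acetyl group and the formal negative charge. N2, in the middle, carries a methyl group and the formal positive charge, and N9 carries a methyl group as well. N2 and N9 are joined by a double bond as drawn. The partner `[CH2:6]=[CH:5]OC` is methyl vinyl ether: C5 carries the methoxy group and one hydrogen, and C6 is the methylene end of the C6-C5 double bond. On the right, `CO[C@H:5]1[CH2:6][N:9](C)[N:2](C)[N:8]1C(C)=O` is one neutral molecule with a saturated ring of five atoms, three nitrogens in a row and two carbons. Two bonds form: N9-C6 joins the methyl-bearing end nitrogen to the methylene carbon, and N8-C5 joins the acetyl-bearing nitrogen to the methoxy-bearing carbon. C6-C5 drops to a single bond, and N9-N2 drops to a single bond. The two formal charges are gone from the product. C5 now carries methoxy, hydrogen, N8 and C6, and the product is drawn with one configuration at that carbon. The comparison is of electronic energies in the gas phase; the geometries come from B3LYP-D3(BJ)/def2-SVP and stay the same at both levels; reaction energies are differences between the separate, relaxed molecules of the two sides. This step's reaction energy is -41.7 kcal/mol at B3LYP/def2-SVP and -50.3 kcal/mol at B3LYP-D3(BJ)/def2-SVP: the reaction energy shifts by -8.6 kcal/mol. In this class, with 232 steps counted, the median shift is -9.4 kcal/mol, with eight of ten between -10.9 kcal/mol and -7.8 kcal/mol; this step, one of those counted, lies inside that span. As to a further step of the class, the reaction energy at B3LYP-D3(BJ)/def2-SVP is estimated as the one at B3LYP/def2-SVP less 9.4 kcal/mol; 1.6 kcal/mol is the margin (how far that span reaches from its median); such a margin covers the move from one level to the other and says nothing of the error left at the second. This step by the rule: -41.7 kcal/mol less 9.4 kcal/mol comes to -51.1 kcal/mol, where B3LYP-D3(BJ)/def2-SVP gives -50.3 kcal/mol, 0.8 kcal/mol away, inside the margin.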